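Bonds to make and break, in `C[N:4]([C:5](N)=O)[CH2:6][OH:1]>>C[N:4]=[CH2:6].N[C:5](=O)[OH:1]`: C5-O1 forms, while N4-C5 and C6-O1 break. This step is classed by the bonds that change in it: a carbon-oxygen bond forms, a carbon-nitrogen bond breaks, a carbon-oxygen bond breaks and a carbon-nitrogen single bond becomes a double bond; the other members are steps that start from one molecule, taken from two public data sets and computed anew, that share this pattern. The sorting looks at the changing bonds and at which of them share an atom, at nothing beyond in the molecule; the members hold up to 10 non-hydrogen atoms.

The reactant is a single molecule, a urea with one substituted nitrogen. N4 is that nitrogen: it bears a methyl group, the carbonyl carbon C5 and the methylene carbon C6. C5 carries the carbonyl oxygen and an amino group. C6 bears two hydrogens and the hydroxyl group whose oxygen is O1, and the side chain on N4 is a hydroxymethyl group. O1 and C5 are unbonded in the reactant, with C6 and N4 between them on the chain O1, C6, N4, C5. At the saddle point those four reacting atoms form a ring of four atoms. The step ends in two molecules. One is an imine, and what is new in it is the double bond C6-N4: N4 now bears the methyl group and C6, and C6 is a methylene end. The other is carbamic acid, and what is new in it is the bond C5-O1: C5 now bears the amino group, the carbonyl oxygen and the hydroxyl group of O1.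

In this class one molecule passes through the saddle point; level, geometries and harmonic frequencies: B3LYP-D3(BJ)/def2-SVP, gas phase; both barriers count from the minimum at the reactant end of the path. A barrier with zero-point energy is the electronic barrier plus the change in the energy that vibrations retain at absolute zero. In electronic energy the barrier is 70.3 kcal/mol, with zero-point energy 66.8 kcal/mol: this step's correction comes to -3.5 kcal/mol. Four in five of 134 counted steps of the class show a correction from -4.0 kcal/mol to -2.3 kcal/mol, median -3.2 kcal/mol; this step's correction lies inside that range. The rule to carry over: electronic barrier less 3.2 kcal/mol gives the barrier with zero-point energy, within 0.9 kcal/mol for at least four in five counted steps. 70.3 kcal/mol less 3.2 kcal/mol leaves 67.1 kcal/mol; computed: 66.8 kcal/mol; the gap, 0.3 kcal/mol, lies inside the margin.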